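`C[C:4](Cl)=[C:8]=O.FC(F)(F)C=[C:1]=[O:3]`

A methyl group and a chlorine sit on C4, and a trifluoromethyl group sits on the carbon next to C1, in the reaction `C[C:4](Cl)=[C:8]=O.FC(F)(F)C=[C:1]=[O:3]>>C[C@@:4]1(Cl)[C:8](=O)[O:3]/[C:1]1=C\C(F)(F)F`. The step drawn here, read from left to right, is a [2+2] cycloaddition of two ketenes to a 4-alkylidene beta-lactone (the diketene type). The left side holds two separate ketenes. In `C[C:4](Cl)=[C:8]=O`, C4 is doubly bonded to C8, and C8 carries a terminal oxygen. In `[O:3]=[C:1]=CC(F)(F)F`, C1 is doubly bonded to O3 on one side and to a carbon on the other, and that carbon bears one hydrogen alongside the trifluoromethyl group. The right side holds one molecule, `C[C@@:4]1(Cl)[C:8](=O)[O:3]/[C:1]1=C\C(F)(F)F`, with a four-membered ring. Two bonds form: C4-C1 joins the partners through carbon, and C8-O3 joins them through oxygen. C4-C8 drops to a single bond, and C1-O3 drops to a single bond. In the product, C8 is the carbonyl carbon of the lactone, with its carbonyl oxygen outside the ring. C1 carries a double bond outside the ring to the carbon that bears the trifluoromethyl group, and this double bond is drawn with fixed stereochemistry. C4 bears four different substituents, namely the methyl group, the chlorine, C8 and C1, and it is drawn as one configuration. The geometries come from B3LYP-D3(BJ)/def2-SVP and stay the same at both levels; all energies are electronic energies in the gas phase; a reaction energy is the difference between the separate, relaxed molecules of the two sides. The reaction energy of this step is -30.2 kcal/mol at M06-2X/def2-TZVP, -32.3 kcal/mol at ωB97M-V/def2-TZVP; that is a shift of -2.1 kcal/mol. Among the 134 steps counted for this class, the shift has a median of -1.9 kcal/mol, eight of ten from -2.5 kcal/mol to -1.3 kcal/mol; among those counted, this step lies inside that span. For a further step of this class, take 1.9 kcal/mol off the value at M06-2X/def2-TZVP, and the result estimates its reaction energy at ωB97M-V/def2-TZVP, give or take 0.6 kcal/mol, that span's farthest reach from its median; it is the shift's spread that the margin measures: how near either level comes to the true value is another matter. Worked on this step, -30.2 kcal/mol less 1.9 kcal/mol makes -32.1 kcal/mol, where ωB97M-V/def2-TZVP gives -32.3 kcal/mol; the difference, 0.2 kcal/mol, is inside the margin.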